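How high is the barrier for this step at gold? The answer starts from the drawing.

`[Au+:4]<-1(<-[C:1]2N(CCN2c2c(cc(C)cc2C)C)c2c(cc(cc2C)C)C)<-[C:2](#[C:3]1c1c(cc(cc1)-c1nccc2c1C(=O)C(N)=C(OC)C2=O)[NH2:5])C>>[Au:4]([C:3]1=[C:2]([NH2+:5]c2c1ccc(c2)-c1nccc2c1C(C(N)=C(C2=O)OC)=O)C)<-[C:1]1N(CCN1c1c(C)cc(C)cc1C)c1c(cc(C)cc1C)C`

The origin of energies and coordinates is the neural network potential OrbMol v2. An arrow marks a ligand atom that lends electrons to the metal, and neighbouring carbons with arrows are held side-on as one unit. Here that unit is the alkyne, C2 and C3, joined by a triple bond. C2 carries a methyl group. C3 carries an aryl ring, and the ortho carbon of that ring holds the amino nitrogen N5. At the start Au4 holds a dimesityl imidazolidinylidene carbene. Para to the alkyne, the same aryl ring carries a pyridine ring fused to a quinone, and the quinone bears an amino group and a methoxy group. The whole is a singly charged cation, taken without a counterion.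

Which atoms take part? What happens here is the attack of an ortho heteroatom on an aryl alkyne bound to gold. By the drawing, C2-N5 forms while Au4-C2 breaks. The end of the drawing shows a new fused ring that holds C3, C2 and N5. In that ring C3 and C2 share a double bond, N5 has two hydrogens, and Au4 sits on C3 alone. C2 keeps its methyl group throughout, and C3 keeps its aryl ring. The pyridine and quinone rings stand apart from the atoms that react.

The drawing gives only the two ends, and the questions lie between them. How far have the two changing bonds gone at the transition state? C2-N5 is 2.31 Å at the saddle point and 1.52 Å in the product form. Au4-C2 moves from 2.24 Å in the reactant form to 2.76 Å at the transition state and to 3.09 Å in the product form.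

How does Au4 pass from the alkyne unit to C3 alone? In the reactant form Au4-C3 is 2.26 Å, at the transition state 2.08 Å, in the product form 2.04 Å. The angle Au4-C3-C2 passes from 73° through 109° in the transition structure to 132°.

What becomes of the triple bond? At the transition state C3-C2 measures 1.26 Å; it is 1.23 Å in the reactant form and 1.33 Å in the product form.

Does the carbene stay in place on Au4 during all this? In the reactant form Au4-C1 is 2.03 Å, at the saddle point 2.03 Å, in the product form 2.04 Å. At the transition state the angle C1-Au4-C3 is 170°, in the product form 172°.

Now the energies, which answer the opening question. OrbMol v2 imitates ωB97M-V/def2-TZVPD, and a small network trained at this level on like steps corrected the electronic energies. The electronic energies hold no zero-point energy. Energies are gas-phase electronic energy, measured from the starting minimum. The step has a 15.4 kcal/mol barrier. The barrier comes from one initial conformer. Counted from the start, the final form is 5.0 kcal/mol lower. The same profile also gives a barrier of 20.4 kcal/mol for the way back.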